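`CCC[C:6]#[N+:2][S-:9].CCOC(=O)[C:8]#[CH:4]`

Start with what sits on the reacting atoms. In the nitrile sulfide a propyl chain hangs on C6, C6 is triple-bonded to N2, and N2 carries S9, which has nothing else on it. As drawn, N2 has the formal plus charge and S9 the formal minus. In the alkyne the ethyl ester group sits on C8, C4 is the alkyne end with its one hydrogen, and C8 and C4 are joined by a triple bond.

The reaction as drawn: `CCC[C:6]#[N+:2][S-:9].CCOC(=O)[C:8]#[CH:4]>>CCC[c:6]1[n:2][s:9][cH:4][c:8]1C(=O)OCC`.

As drawn, from left to right, this step is a 1,3-dipolar cycloaddition of a nitrile sulfide to an alkyne.

Reading across the arrow, C6 ends up joined to C8 and S9 ends up joined to C4. So C6-C8 and S9-C4 are the two new bonds. The product as drawn has a five-membered ring. In that ring N2 stands between C6 and S9, the propyl chain stays on C6, the ester group stays on C8, and the hydrogen stays on C4. C6-N2 and C8-C4 are drawn as triple bonds on the left and as ring bonds on the right.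

Conventions for everything below: barriers are counted from the complex of the two partners; unless something else is named they are given in electronic energy, in the gas phase, at B3LYP-D3(BJ)/def2-SVP. Also, bond orders are Wiberg bond orders in the IAO basis and charges are IAO charges.

In how many stages does the path run? The path runs in one stage.

Where does the transition state lie? The transition state lies at 27% of the stretch of the path in which the bonds change. Judged by how far the bond changes have come, the transition state is early.

How high is the climb to that point? The calculation gives a 12.6 kcal/mol barrier in electronic energy above the complex of the two partners at B3LYP-D3(BJ)/def2-SVP in the gas phase. Beside it stands a 14.3 kcal/mol barrier in electronic energy above the complex of the two partners at ωB97M-V/def2-TZVP//B3LYP-D3(BJ)/def2-SVP in the gas phase.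

Watch C6-C8 and S9-C4 at that point: at 27% of the stretch of the path in which the bonds change the electronic energy at B3LYP-D3(BJ)/def2-SVP in the gas phase is 12.6 kcal/mol above the complex of the two partners, with C6-C8 at 2.40 Å (bond order 0.18), S9-C4 at 2.58 Å (0.30).

At what point of the stretch is each of the two new bonds half changed? C6-C8 is half changed at 53% of the stretch of the path in which the bonds change, and S9-C4 is half changed at 51% of that stretch.

Then look at C6-C8 and S9-C4 again: at 76% of the stretch of the path in which the bonds change the electronic energy at B3LYP-D3(BJ)/def2-SVP in the gas phase is 36.2 kcal/mol below the complex of the two partners, with C6-C8 at 1.62 Å (bond order 0.99), S9-C4 at 2.09 Å (0.96).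

At 76% of that stretch the path is not yet at its end: the energy there lies 39.2 kcal/mol above the minimum at the product end of the path.

The step comes out with a reaction energy in electronic energy between the minima at the two ends of the path at B3LYP-D3(BJ)/def2-SVP in the gas phase that comes to -75.4 kcal/mol.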